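Before any energy can be trusted, there is the drawing, and it can be read without help: `C[C:9]#[CH:1].FC(F)(F)c1cccc([S:3][OH:8])c1>>C/[CH:9]=[CH:1]/[S@:3](c1cccc(C(F)(F)F)c1)=[O:8]`. Partner A is `[CH:1]#[C:9]C`, which bears C1 and C9, and partner B is `[OH:8][S:3]c1cccc(C(F)(F)F)c1`, which bears H8, S3 and O8. In partner A, C9 carries a methyl group and C1 carries a single hydrogen, and the two carbons share a triple bond. In partner B, S3 carries a benzene ring with a trifluoromethyl group in the meta position, and S3 is also joined to O8, which holds H8.

The step drawn here, read from left to right, is a syn addition of a sulfenic acid to an alkyne over five centres, giving the vinyl sulfoxide.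

The structures fix the bookkeeping. C9-H8 forms, C1-S3 forms and O8-H8 breaks, while C9-C1, drawn triple on the left, is drawn double on the right, and S3-O8 goes from single to double. What the drawing cannot tell us is how these changes are arranged along the path. Does the path pause anywhere between its two ends? Along the path the bonds change in one stage.

That leaves the saddle point itself, and a drawing holds no distances. The optimised structure has lengths of 1.40 Å for C9-H8 and 2.38 Å for C1-S3 and 1.20 Å for O8-H8 at the transition state. Those lengths mean little without a yardstick, and the ends of the path supply one, with O8-H8 at 0.98 Å at the reactant end of the path, C9-H8 at 1.10 Å at the product end of the path and C1-S3 at 1.81 Å.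

Distances between different pairs of atoms are poor grounds for comparison, so a common measure is needed. By bond order is meant the Wiberg bond order in the IAO basis, by charge the IAO charge, at B3LYP-D3(BJ)/def2-SVP. What happens to the hydrogen in transit? Along the path O8-H8 and C9-H8 change together, and at the transition state, O8-H8 and C9-H8 are about equally far along. What of the sulfur and its new partner? The bond order of C9-H8 at the transition state, 0.39, and that of C1-S3, 0.38, are about the same. Where, then, does the saddle point lie between the two ends? The three forming and breaking bonds have made 42% of their change in bond order on average at the transition state, and the saddle point is central.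

Which atoms carry the shift in electrons on the way there? Sulfur goes from a charge of 0.41 e on S3 at the reactant end of the path to a charge of 0.66 e on S3 at the transition state. On the alkyne side, C9 begins with a charge of 0.00 e on C9 at the reactant end of the path and then shows a charge of -0.15 e on C9 at the transition state.

Now the cost can be asked about. Energies are given in electronic energy at PBE0-D3(BJ)/def2-TZVP//B3LYP-D3(BJ)/def2-SVP in the gas phase and a barrier is counted from the complex of the two partners, unless something else is named. How high is the saddle point, and how much does the answer rest on one choice of functional? One set of structures, the saddle point and the minima on both sides as optimised at B3LYP-D3(BJ)/def2-SVP, gives a barrier in electronic energy above the complex of the two partners in the gas phase of 22.5 kcal/mol at B3LYP-D3(BJ)/def2-SVP, 22.5 kcal/mol at B3LYP-D3(BJ)/6-31G(d), 25.7 kcal/mol at M06-2X/def2-TZVP, 24.3 kcal/mol at ωB97X-D/def2-TZVP and 17.7 kcal/mol at PBE0-D3(BJ)/def2-TZVP.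

What does it take to bend each partner into its shape at the saddle point? The electronic distortion energy of partner B at B3LYP-D3(BJ)/def2-SVP in the gas phase, 23.4 kcal/mol, is larger than that of partner A, 18.0 kcal/mol. Set against that stands an electronic interaction energy of -29.8 kcal/mol between the two distorted partners at the transition state at B3LYP-D3(BJ)/def2-SVP in the gas phase.

One question remains open: where does the step end? The path arrives at the vinyl sulfoxide with a reaction energy of -25.6 kcal/mol at PBE0-D3(BJ)/def2-TZVP//B3LYP-D3(BJ)/def2-SVP in the gas phase, in electronic energy, between the minima at the two ends of the path.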